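Which groups sit at the reacting atoms? An ethyl group sits on the sulfur and two cyclopropyl rings sit on the silicon in `CC[S@H+:5][Si-:9](C1CC1)C1CC1>>CC[S:5][SiH:9](C1CC1)C1CC1`.

The step drawn here, read from left to right, is a shift of a hydrogen from sulfur to silicon in the Lewis adduct of a silylene with a single thiol molecule, the second half of the insertion into the S-H bond, computed in the gas phase.

What does the left side hold? S5 has three neighbours: the methylene carbon of the ethyl group, H5 and Si9. It bears a formal positive charge. Si9 also has three neighbours, namely S5 and one ring carbon from each cyclopropyl ring, and it bears a formal negative charge. The two formal charges cancel, and the adduct is neutral overall. The drawing also fixes a configuration at S5.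

Which bonds change? The S5-H5 bond breaks and the Si9-H5 bond forms, both in the same step.

What stands on the right side? S5 is now an uncharged sulfur with two neighbours, the methylene carbon of the ethyl group and Si9. Si9 is an uncharged silicon with four neighbours: S5, the former H5 and one ring carbon from each cyclopropyl ring. The product is drawn with no configuration mark at S5.

Nothing was optimised in a solvent model: the gas-phase geometries are kept, and the energy in such a model is computed on them as they are; as its zero a barrier has the reactant at its lowest located minimum; the level is B3LYP-D3(BJ)/def2-SVP throughout, and the kind of energy is electronic.

This step's barrier is 12.6 kcal/mol in the gas phase and 15.1 kcal/mol in a conductor-like polarizable continuum model of acetonitrile; the shift with the change of medium is +2.5 kcal/mol.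

Across the 141 steps counted in this class, eight of ten shifts lie from +2.8 kcal/mol to +4.6 kcal/mol, around a median of +3.7 kcal/mol; this step belongs to those counted and lies below that span.

Where a further step of this class comes in, the barrier in the gas phase plus 3.7 kcal/mol serves as the estimate of the one in the conductor-like model of acetonitrile, in most cases within 0.9 kcal/mol (so far does the span reach from its median); the margin tells how well the one medium's barrier can stand in for the other's, nothing on the continuum model's accuracy.

For the step at hand, 12.6 kcal/mol plus 3.7 kcal/mol gives 16.3 kcal/mol, while the conductor-like model of acetonitrile gives 15.1 kcal/mol, a distance of 1.2 kcal/mol, outside the margin; without the 3.7 kcal/mol of the rule the gap is 2.5 kcal/mol.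

How often such an estimate holds was counted on some computed cases of the class; for further cases it may hold less often.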